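How do I read this step from its drawing, and how high is its barrier?

Which atoms have to meet, and how far have they come at the saddle point? Take the step as drawn: `CC(C)/[CH:7]=[S+:3]/[O-:2].C=CC[CH:1]=[CH2:5]>>C=CC[C@H:1]1[O:2][S:3][C@H:7](C(C)C)[CH2:5]1`. The step drawn here, read from left to right, is a 1,3-dipolar cycloaddition of a sulfine (a thiocarbonyl oxide) to an alkene. This sulfine has two forms, and this step starts from the one with the larger group on carbon across from the oxygen; its barrier and reaction energy count from that form alone.

Now the two sides. As for the names, partner A is `CC(C)/[CH:7]=[S+:3]/[O-:2]`, which bears O2, S3 and C7, and partner B is `C=CC[CH:1]=[CH2:5]`, which bears C1 and C5. C7 carries an isopropyl group, C1 carries the allyl group, and C5 is a bare methylene end. The allyl group's own double bond stands unchanged on the right. The product holds a ring of five atoms: C1, O2, S3, C7 and C5. Two bonds form to close it, C7-C5 and O2-C1. C7-S3 drops to a single bond. C5-C1 drops to a single bond.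

What does the structure look like where the partners meet? The optimised saddle point has 2.19 Å for C7-C5 and 2.25 Å for O2-C1 at the transition state. The ring at the other end of the path has a C7-C5 distance of 1.54 Å at the product end of the path and an O2-C1 distance of 1.44 Å.

How far has each bond come? Charges are IAO charges and bond orders are Wiberg bond orders in the IAO basis, at B3LYP-D3(BJ)/def2-SVP. The bond order of C7-C5 at the transition state, 0.39, is larger than that of O2-C1, 0.28. C7-C5 has made 39% of its change in bond order at the transition state, and O2-C1 has made 29% of its change in bond order. The bonds already present in the partners show a bond order of 1.31 for C7-S3, a bond order of 1.55 for C5-C1 and a bond order of 1.14 for S3-O2. Where on the path does this point lie? The transition state is early, and along the path the bonds change in one stage.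

Which partner gives electrons? Partner B has given up 0.09 e of charge at the transition state, and partner A has taken up 0.09 e of charge at the transition state. Among the frontier orbitals, the gap from the HOMO of partner B to the LUMO of partner A at B3LYP-D3(BJ)/def2-SVP, 5.1 eV, is smaller than the gap from the HOMO of partner A to the LUMO of partner B at B3LYP-D3(BJ)/def2-SVP, 6.9 eV.

Now for the energies. The setting, unless another is named: electronic energy, ωB97M-V/def2-TZVP//B3LYP-D3(BJ)/def2-SVP, the gas phase, with a barrier measured from the complex of the two partners. What does it cost to bend each partner into shape? The electronic distortion energy of partner B at B3LYP-D3(BJ)/def2-SVP in the gas phase, 6.6 kcal/mol, is smaller than that of partner A, 13.6 kcal/mol. Against that cost stands an electronic interaction energy of -14.1 kcal/mol between the two distorted partners at the transition state at B3LYP-D3(BJ)/def2-SVP in the gas phase.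

How high is the barrier, then? The calculation gives a barrier of 21.1 kcal/mol in electronic energy above the complex of the two partners at ωB97M-V/def2-TZVP//B3LYP-D3(BJ)/def2-SVP in the gas phase. And where does the step end? The closed ring comes with a reaction energy that comes to -33.3 kcal/mol in electronic energy between the minima at the two ends of the path at ωB97M-V/def2-TZVP//B3LYP-D3(BJ)/def2-SVP in the gas phase.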